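The forecaster thought first of a cycloaddition in which a three-atom unit would close onto a triple bond. The two structures are `[CH:1]#[N+:6][NH-:3]` and `[CH:9]#[C:8]C(=O)OCC`, and the product is `CCOC(=O)[c:8]1[cH:1][n:6][nH:3][cH:9]1`, a ring of five atoms that carries the ester group. To keep the names apart: partner A is `[CH:1]#[N+:6][NH-:3]`, which bears C1, N3 and N6, and partner B is `[CH:9]#[C:8]C(=O)OCC`, which bears C8 and C9.

Which bonds must change can be read from the drawings. C1-C8 forms and N3-C9 forms, and these two new bonds close the ring. The ester group stands on C8, while C9 bears a hydrogen. N3 carries the formal negative charge, N6 the formal positive one, and C1 is the other end of the three-atom chain.

How did the forecaster arrive at the two lengths? The forecaster reasoned that the ester group would make C9 the electrophilic end of the triple bond. It thought that N3 would be the nucleophilic end of the three-atom chain. The forecaster pictured C1 as the electrophilic, carbene-like terminus. The best pairing, to the forecaster, would be N3 reaching for C9. The forecaster therefore expected a shorter N3-C9 distance at the saddle point, and it expected a longer C1-C8 distance there.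

How did it arrive at the barrier and at the look of the saddle point? The forecaster reasoned that the three-atom partner should be very reactive toward this triple bond. It thought that the ring closure would release a great deal of energy. From these two points the forecaster expected a low barrier above the complex of the two molecules. It also expected an early transition state, with the forming bonds still long.

Now to the optimised saddle point, where the reacting atoms form a ring of five atoms. What is the carbon-carbon distance there? The calculation places C1-C8 at 2.33 Å at the transition state. On this distance, the forecast of 2.45 Å for C1-C8 was 0.12 Å too long, which counts as a hit.

What of the nitrogen-carbon contact? The same geometry has N3-C9 at 2.40 Å. The forecast of 2.15 Å for N3-C9 was 0.25 Å too short. The guess that N3-C9 would be shorter than C1-C8 at the saddle point does not hold. For scale, the finished ring shows C1-C8 at 1.42 Å at the product end of the path and N3-C9 at 1.35 Å.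

How far have the bonds come in terms of electrons? A word on the measure is needed here: the bond orders are of Wiberg's kind, in the IAO basis and the charges are IAO charges, at B3LYP-D3(BJ)/def2-SVP. By that measure, the bond order of C1-C8 at the transition state, 0.21, and that of N3-C9, 0.21, are about the same. The old bonds of the two molecules can be read beside them: the saddle point has C8-C9 with a bond order of 2.60 at the transition state, C1-N6 with a bond order of 2.17 and N6-N3 with a bond order of 1.48. The two forming bonds have made 16% of their change in bond order on average. As to where on the path the saddle point lies, the blind forecast that the transition state would be early holds: this is an early transition state.

Does charge move between the two molecules? In the calculation, partner A has given up 0.09 e of charge at the transition state, and partner B has taken up 0.09 e of charge at the transition state.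

What does it cost to reach this geometry? Energies need a convention: unless something else is named, an energy here is an enthalpy at ωB97M-V/def2-TZVP on geometries from B3LYP-D3(BJ)/def2-SVP in the gas phase, and a barrier is counted from the complex of the two partners. The cost can be split into the bending of each molecule and what passes between them. In that split, the 9.6 kcal/mol of electronic energy to distort partner A, the 5.5 kcal/mol of electronic energy to distort partner B and the electronic interaction energy of -12.4 kcal/mol between them add up to the barrier of 2.7 kcal/mol in electronic energy above the separated molecules at B3LYP-D3(BJ)/def2-SVP in the gas phase. Of the two molecules, the electronic distortion energy of partner A at B3LYP-D3(BJ)/def2-SVP in the gas phase, 9.6 kcal/mol, is larger than that of partner B, 5.5 kcal/mol.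

What lies at the far end of the path? The ring closure comes with a -109.3 kcal/mol reaction energy in enthalpy between the minima at the two ends of the path at ωB97M-V/def2-TZVP//B3LYP-D3(BJ)/def2-SVP in the gas phase.

How high, finally, is the climb from the complex? The computed path has a barrier in enthalpy above the complex of the two partners at ωB97M-V/def2-TZVP//B3LYP-D3(BJ)/def2-SVP in the gas phase that comes to 10.2 kcal/mol. Against that figure, the blind forecast of 10.0 kcal/mol for the barrier in enthalpy above the complex of the two partners at ωB97M-V/def2-TZVP//B3LYP-D3(BJ)/def2-SVP in the gas phase was 0.2 kcal/mol too low, which counts as a hit.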